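`C1CC1/[CH:1]=[CH:2]/[CH:4]=[CH2:8].CO/[CH:3]=[CH:9]/C#N`

Six atoms, C1, C2, C4 and C8 of one partner and C3 and C9 of the other, make up the ring in which the bonds change in `C1CC1/[CH:1]=[CH:2]/[CH:4]=[CH2:8].CO/[CH:3]=[CH:9]/C#N>>CO[C@H:3]1[CH2:8][CH:4]=[CH:2][C@H:1](C2CC2)[C@@H:9]1C#N`. The step drawn here, read from left to right, is a Diels-Alder reaction. The diene `[CH2:8]=[CH:4]/[CH:2]=[CH:1]/C1CC1` is a chain of four carbons, C1, C2, C4 and C8, with a cyclopropyl ring on C1. Its partner `CO/[CH:3]=[CH:9]/C#N` holds one carbon-carbon double bond, C3-C9, with a methoxy group on C3 and a cyano group on C9. The new connections can be read from these structures: C8-C3 forms and C1-C9 forms, so two new bonds close the ring. C3-C9 drops to a single bond, as do C8-C4 and C2-C1, and C4-C2 rises to a double bond. The product `CO[C@H:3]1[CH2:8][CH:4]=[CH:2][C@H:1](C2CC2)[C@@H:9]1C#N` is a six-membered carbon ring with one double bond. In it C9, with the cyano group, stands between C3, with the methoxy group, and C1, with the cyclopropyl ring. The transition state is endo, with the cyano group as the reference group.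

How high is the saddle point of this step? From which starting point is its height counted, and how far does the number move when the level of theory or the surrounding continuum changes? Where does the step end in energy?

The level is ωB97M-V/def2-TZVP//B3LYP-D3(BJ)/def2-SVP in the gas phase, the energies are given in electronic energy and a barrier is counted from the separated molecules, unless something else is named. The climb to the saddle point comes out as a 23.7 kcal/mol barrier above the separated molecules, in electronic energy at ωB97M-V/def2-TZVP//B3LYP-D3(BJ)/def2-SVP in the gas phase. A second starting point is the minimum at the reactant end of the path, the complex of the two partners. The same saddle point has a 25.1 kcal/mol barrier above the complex of the two partners, in electronic energy at ωB97M-V/def2-TZVP//B3LYP-D3(BJ)/def2-SVP in the gas phase. How far apart do the two zeros lie on the level of the geometry itself? Counted from the complex of the two partners the barrier in electronic energy at B3LYP-D3(BJ)/def2-SVP in the gas phase is 2.5 kcal/mol higher than counted from the separated molecules. Keep basis-set superposition in mind: with a double-zeta basis, partners that sit close use each other's basis functions, so the complex and the saddle point both come out a few kcal/mol too low relative to the separated molecules.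

What do other levels give on the same geometries? Level after level on the same structures (the saddle point and the minima on both sides, from B3LYP-D3(BJ)/def2-SVP), the barrier in electronic energy above the separated molecules in the gas phase reads 18.3 kcal/mol at B3LYP-D3(BJ)/def2-SVP, 21.5 kcal/mol at B3LYP-D3(BJ)/def2-TZVP, 18.9 kcal/mol at PBE0-D3(BJ)/def2-TZVP, 23.3 kcal/mol at ωB97X-D/6-311+G(d,p) and 23.7 kcal/mol at ωB97M-V/def2-TZVP. How large is each shift against the level of the geometry? With B3LYP-D3(BJ)/def2-SVP as the reference, B3LYP-D3(BJ)/def2-TZVP//B3LYP-D3(BJ)/def2-SVP gives a barrier, counted from the separated molecules, that is 3.2 kcal/mol higher, in electronic energy in the gas phase. Next, with B3LYP-D3(BJ)/def2-SVP as the reference, PBE0-D3(BJ)/def2-TZVP//B3LYP-D3(BJ)/def2-SVP moves the barrier, counted from the separated molecules, by no more than 0.6 kcal/mol, in electronic energy in the gas phase: the two values count as about the same. Last of the three, with B3LYP-D3(BJ)/def2-SVP as the reference, ωB97X-D/6-311+G(d,p)//B3LYP-D3(BJ)/def2-SVP gives a barrier, counted from the separated molecules, that is 5.0 kcal/mol higher, in electronic energy in the gas phase.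

What does a surrounding continuum do to the saddle point of this step? Going from the gas phase to a conductor-like polarizable continuum model of acetonitrile at B3LYP-D3(BJ)/def2-SVP, in electronic energy, raises the barrier, counted from the separated molecules, by 1.3 kcal/mol. Then, going from the gas phase to the SMD (solvation model based on density) continuum model of acetonitrile at B3LYP-D3(BJ)/def2-SVP, in electronic energy, raises the barrier, counted from the separated molecules, by 1.6 kcal/mol. For the second solvent, going from the gas phase to a conductor-like polarizable continuum model of toluene at B3LYP-D3(BJ)/def2-SVP, in electronic energy, moves the barrier, counted from the separated molecules, by 0.7 kcal/mol: the two values count as about the same. Finally, going from the gas phase to the SMD (solvation model based on density) continuum model of toluene at B3LYP-D3(BJ)/def2-SVP, in electronic energy, raises the barrier, counted from the separated molecules, by 1.4 kcal/mol.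

The path ends at the product ring. The step has a reaction energy of -32.9 kcal/mol between the minima at the two ends of the path, in electronic energy at B3LYP-D3(BJ)/def2-SVP in the gas phase. The calculation gives a reaction energy of -38.3 kcal/mol between the minima at the two ends of the path, in electronic energy at ωB97M-V/def2-TZVP//B3LYP-D3(BJ)/def2-SVP in the gas phase.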